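We start at the board with `O=C(c1ccc(C2CC2)o1)[N:7](C1CCCCC1)[CH:3]1[CH2:1][CH2:5][CH2:4][CH2:6][CH2:2]1`. We walk it from the far end. A cyclopropyl ring sits on a furan ring, at a carbon beside the furan oxygen. The carbon on the other side of that oxygen carries a carbonyl group, and the carbonyl carbon bonds to the amide nitrogen N7. N7 carries a cyclohexyl ring without labels and, through C3, a labelled cyclohexyl ring. That labelled ring, C3-C1-C5-C4-C6-C2, is where we stop. No bond forms or breaks: this is a cyclohexane ring leaving its chair. On this ring C3 alone bears a substituent; C1 and C2 flank it, C5 and C6 come next, and C4 lies across the ring from it. The whole amide hangs from C3, and the unlabelled ring stays on N7 beside the moving ring. Behind both energies and geometries stands OrbMol v2, a neural network potential. The drawing leaves us with questions. Where does N7 stand on C3 at the start? What shape does the ring take at each end? How deep is the pucker at each point? What does the climb cost, and how far above the start does the ring come to rest? In the chair, N7 on C3 is equatorial. The two minima are a chair and a boat-like form. The ring's puckering amplitude reads 0.58 Å in the transition structure, against 0.57 Å in the chair and 0.76 Å in the boat-like form. The potential was trained to match ωB97M-V in def2-TZVPD. With the shapes on the board, we turn to the energies. The scale is gas-phase electronic energy, from the first minimum, unless said otherwise. We write down a barrier of 10.6 kcal/mol in electronic energy and a free energy barrier of 10.9 kcal/mol at 298 K (low modes after Grimme). A single initial conformer underlies the barrier. The end lies 6.0 kcal/mol above the start in electronic energy. In free energy at 298 K the end lies at 6.1 kcal/mol against the start. We also note a barrier of 4.6 kcal/mol in electronic energy for the way back. The inverted chair lies beyond this step and was left out.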